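The bonds to account for stand in this drawing: `C[B:5](C)[C@H:1]1[CH:7]=[CH:9][C:3](c2ccc(C#N)cc2)=[CH:8]1>>C[B:5](C)[C@@H:7]1[CH:1]=[CH:8][C:3](c2ccc(C#N)cc2)=[CH:9]1`. B5-C7 forms and B5-C1 breaks, so the boron atom B5, with its two methyl groups, moves from C1 to the neighbouring ring carbon C7. The step drawn here, read from left to right, is a [1,5]-sigmatropic shift of a boryl group around a cyclopentadiene ring. The two sides of this step are mirror images of one molecule, which a drawing without stereo marks does not show: the step is degenerate. The ring has five carbon atoms, and the aryl group with its cyano group stands on C3 on both sides. Around that ring the drawing also moves the double bonds: C1-C8 and C9-C3 rise to double bonds, and C7-C9 and C3-C8 drop to single bonds.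

What has to be known next is the height of the saddle point between the two ends, and a sceptic asks at once what such a height means. Which kind of energy is it? From which minimum is it counted? How far does the figure move when either choice is changed? Those terms come before any number: unless something else is named, an energy here is an electronic energy at ωB97M-V/def2-TZVP on geometries from B3LYP-D3(BJ)/def2-SVP in the gas phase, and a barrier is counted from the reactant at its lowest located minimum. On those terms, the saddle point carries a barrier in electronic energy above the reactant at its lowest located minimum at ωB97M-V/def2-TZVP//B3LYP-D3(BJ)/def2-SVP in the gas phase that comes to 3.9 kcal/mol.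

What happens to it once the vibrations of the molecule enter at their zero-point level? The calculation arrives at a barrier in electronic energy with zero-point energy above the reactant at its lowest located minimum at ωB97M-V/def2-TZVP//B3LYP-D3(BJ)/def2-SVP in the gas phase that comes to 3.7 kcal/mol. And with thermal terms included to reach an enthalpy? The saddle point then carries a barrier in enthalpy above the reactant at its lowest located minimum at ωB97M-V/def2-TZVP//B3LYP-D3(BJ)/def2-SVP in the gas phase that comes to 3.2 kcal/mol. A free energy brings a further question: which treatment do the low modes receive? One treatment gives a barrier in free energy (harmonic, 1 atm) above the reactant at its lowest located minimum at ωB97M-V/def2-TZVP//B3LYP-D3(BJ)/def2-SVP in the gas phase that comes to 4.9 kcal/mol. Treated the other way, the low modes give a barrier in free energy (low modes after Grimme, 1 atm) above the reactant at its lowest located minimum at ωB97M-V/def2-TZVP//B3LYP-D3(BJ)/def2-SVP in the gas phase that comes to 4.4 kcal/mol. One choice remains open for a free energy. The standard state of a free energy for dissolved molecules is the reference concentration at which each species is counted. On that footing, the first treatment gives a barrier in free energy (harmonic, 1 M) above the reactant at its lowest located minimum at ωB97M-V/def2-TZVP//B3LYP-D3(BJ)/def2-SVP in the gas phase that comes to 4.9 kcal/mol. The second treatment gives a barrier in free energy (low modes after Grimme, 1 M) above the reactant at its lowest located minimum at ωB97M-V/def2-TZVP//B3LYP-D3(BJ)/def2-SVP in the gas phase that comes to 4.4 kcal/mol.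

Then the zero itself needs checking. This step starts from one molecule, with two partners nowhere in the drawing. The count so far has run from the reactant at its lowest located minimum. The path has a minimum of its own on the reactant side. Counted from there, the saddle point carries a barrier in electronic energy above the minimum at the reactant end of the path at ωB97M-V/def2-TZVP//B3LYP-D3(BJ)/def2-SVP in the gas phase that comes to 3.7 kcal/mol.

Where does the step lead? The path shows a reaction energy in electronic energy between the minima at the two ends of the path at B3LYP-D3(BJ)/def2-SVP in the gas phase that comes to 0.0 kcal/mol. The step has a reaction energy in electronic energy between the minima at the two ends of the path at ωB97M-V/def2-TZVP//B3LYP-D3(BJ)/def2-SVP in the gas phase that comes to 0.0 kcal/mol.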